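Start where the forecaster started, with nothing but the structures in front of you. Here is the drawing: `Cc1cccc[n:2]1.C1C[CH:5]([Cl:3])C1>>Cc1cccc[n+:2]1[CH:5]1CCC1.[Cl-:3]`. The forecaster pictured N2 attacking C5 from the side opposite the chloride. As drawn, from left to right, this step is a Menshutkin-type alkylation of an azine at nitrogen by an alkyl halide. Partner A is `Cc1cccc[n:2]1`, which bears N2, and partner B is `[Cl:3][CH:5]1CCC1`, which bears Cl3 and C5.

Now read the drawing as the forecaster did. N2-C5 forms and C5-Cl3 breaks. Partner B is a four-membered ring of carbon with one chlorine on it. The chlorine-bearing ring carbon is C5, and it has two methylene neighbours. Partner A has a six-membered ring with one nitrogen. A methyl group stands on the ring carbon next to N2.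

How high should the barrier be? The forecaster argued that a carbon in so small a ring would resist the widening of its angle, and that the two methylene neighbours would hinder the approach from the back. It expected the methyl group beside N2 to press on the cyclobutane ring at the transition state. It reasoned that this methyl group would add cost and give only a slight gain in nucleophilicity. It guessed a figure for the barrier from these two costs.

What about the two changing bonds? The forecaster reasoned that a poor neutral nucleophile and a good leaving group should leave C5-Cl3 clearly stretched at the transition state. It expected N2-C5 to be still long there, beyond its final value. And where on the path should the transition state sit? The forecaster assumed that the ion pair at the product end would lie above the neutral complex in electronic energy, so it concluded that the transition state should be late, past the midpoint of the path.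

Now you can open the calculation. Ask first what kind of point you are looking at. The optimised structure has a single imaginary frequency of 366i cm-1. The path has a single stage. What moves in that mode? Of the stretching of the two forming and breaking bonds in the imaginary mode, N2-C5 makes up 47%.

Take the bond that must break. You find C5-Cl3 at 1.83 Å at the reactant end of the path and C5-Cl3 at 2.51 Å at the transition state. The forecast of 2.35 Å for C5-Cl3 is 0.16 Å shorter than the calculated value.

Next comes the bond that must form. The path ends with N2-C5 at 1.49 Å at the product end of the path, and the saddle region has N2-C5 at 2.37 Å at the transition state. The forecast of 2.05 Å for N2-C5 is 0.32 Å shorter than the calculated value.

What does the climb cost? You need to know how it is counted: energies are given in electronic energy at ωB97M-V/def2-TZVP//B3LYP-D3(BJ)/ma-def2-SVP (with p functions on hydrogen) in a conductor-like polarizable continuum model of acetonitrile, unless something else is named, and a barrier is counted from the complex of the two partners; the geometries were optimised in that medium too. For this step the calculation gives a 28.9 kcal/mol barrier in electronic energy above the complex of the two partners at ωB97M-V/def2-TZVP//B3LYP-D3(BJ)/ma-def2-SVP (with p functions on hydrogen) in a conductor-like polarizable continuum model of acetonitrile. The blind forecast of 28.0 kcal/mol for the barrier in electronic energy above the complex of the two partners at ωB97M-V/def2-TZVP//B3LYP-D3(BJ)/ma-def2-SVP (with p functions on hydrogen) in a conductor-like polarizable continuum model of acetonitrile lies 0.9 kcal/mol under the calculated value and counts as a hit. For the step as a whole, you then read a -11.0 kcal/mol reaction energy in electronic energy between the minima at the two ends of the path at ωB97M-V/def2-TZVP//B3LYP-D3(BJ)/ma-def2-SVP (with p functions on hydrogen) in a conductor-like polarizable continuum model of acetonitrile. The forecaster's assumption that the ion pair would lie above the neutral complex does not hold at this level.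

Last, look inside the transition state, and fix the terms for that: the bond orders are of Wiberg's kind, in the IAO basis and the charges are IAO charges, at B3LYP-D3(BJ)/ma-def2-SVP (with p functions on hydrogen). Where has the charge gone? Chlorine shows a charge of -0.20 e on Cl3 at the reactant end of the path and a charge of -0.73 e on Cl3 at the transition state. The attacking nitrogen shows a charge of -0.34 e on N2 at the reactant end of the path and a charge of -0.24 e on N2 at the transition state. Seen by partner, partner A has given up 0.19 e of charge at the transition state, and partner B has taken up 0.19 e of charge at the transition state.

How far have the bonds come? The computed structure has N2-C5 with a bond order of 0.24 at the transition state and C5-Cl3 with a bond order of 0.36. N2-C5 has covered 25% of the way to its product bond order, and C5-Cl3 has covered 62% of the way to its product bond order. On average the two forming and breaking bonds stand at 43% of their change in bond order. The blind forecast that the transition state would be late does not hold: the saddle point is central.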